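In `[CH:5]#[N+:3][NH-:4].CO[C@@H](C)[CH:2]=[O:6]>>CO[C@@H](C)[C@@H:2]1[NH:4][N:3]=[CH:5][O:6]1`, the carbonyl carbon C2 carries one hydrogen and, next to it, a carbon that bears a methoxy group, a methyl group and a hydrogen, while the two ends of the other partner, C5 and N4, carry one hydrogen each and no carbon substituent. The step drawn here, read from left to right, is a 1,3-dipolar cycloaddition of a nitrile imine to a carbonyl group. One molecule, `[CH:5]#[N+:3][NH-:4]`, is a chain of three heavy atoms. C5 is joined to N3 by a triple bond and N3 is joined to N4 by a single bond; N3 bears the formal positive charge and N4 the formal negative charge. The other, `CO[C@@H](C)[CH:2]=[O:6]`, is an aldehyde, and its carbonyl group is the double bond between C2 and O6. The carbon next to C2 is a stereocentre outside the reacting atoms: its methoxy group, methyl group and hydrogen stay in place, and its configuration is drawn the same on both sides of the arrow. The carbonyl oxygen links up with the carbon end of the chain, and C5-O6 forms. The carbonyl carbon links up with the nitrogen end of the chain, and N4-C2 forms. In the same step C5-N3 drops to a double bond and O6-C2 drops to a single bond. The product has a new five-membered ring of C2, N4, N3, C5 and O6. C2 is now a second stereocentre, drawn with a defined configuration, C5 and N4 still bear their hydrogens, and the formal charges on N3 and N4 are gone. Barriers from the separated molecules, in electronic energy, in the gas phase, on geometries optimised at B3LYP-D3(BJ)/def2-SVP. From B3LYP-D3(BJ)/def2-SVP to ωB97M-V/def2-TZVP this step's barrier goes from 3.7 kcal/mol to 5.6 kcal/mol: by +1.9 kcal/mol. The 35 steps of its class computed alike show +2.4 kcal/mol in the median for that change, eight of ten between +1.5 kcal/mol and +4.5 kcal/mol: this step lies inside that span. The barrier at B3LYP-D3(BJ)/def2-SVP with the class's median added came within 2.1 kcal/mol of the barrier at ωB97M-V/def2-TZVP in eight of ten or more of these steps: allow for as much on a next step of the class. This step's own sum, 6.1 kcal/mol, misses its barrier at ωB97M-V/def2-TZVP by 0.5 kcal/mol: within the allowance; taken as it is, the barrier at B3LYP-D3(BJ)/def2-SVP misses that at ωB97M-V/def2-TZVP by 1.9 kcal/mol; this step is itself among the 35 steps counted.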